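What does the drawing alone tell us? In `CC[N:9]=[N+:4]=[N-:1]` an ethyl group sits on N9, the chain of three nitrogens runs on through N4 to N1, and N1 carries no group at all. N4 bears a formal positive charge and N1 a formal negative one. In `COCC[C:6]#[CH:8]` the methoxyethyl chain sits on C6 and a hydrogen on C8, with a triple bond between these two carbons. Two methylene groups separate the oxygen of that chain from C6.

Which bonds have to form? Two, and the drawing allows two ways of pairing the ends. The substituted carbon at terminal nitrogen path joins N9 to C8 and N1 to C6: `CC[N:9]=[N+:4]=[N-:1].COCC[C:6]#[CH:8]>>CC[n:9]1[n:4][n:1][c:6](CCOC)[cH:8]1`. The substituted carbon at substituted nitrogen path joins N9 to C6 and N1 to C8: `CC[N:9]=[N+:4]=[N-:1].COCC[C:6]#[CH:8]>>CC[n:9]1[n:4][n:1][cH:8][c:6]1CCOC`. Each product is a ring of five atoms. In `CC[n:9]1[cH:8][c:6](CCOC)[n:1][n:4]1` the ethyl-bearing N9 and the chain-bearing C6 have C8 between them, and in `CCn1nncc1CCOC` they are directly bonded.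

What could be guessed from these structures about the two barriers? The forecaster reasoned that both partners were electronically bland. The forecaster argued that the alkyl group would push electron density onto C6, and that orbital coefficients would slightly favour N1 meeting C8. The forecaster reasoned that the ethyl on N9 and the chain on C6 would be forced adjacent on that same path. The forecaster thought that the two groups were slim enough to rotate away from each other. The forecaster judged that the two effects would largely cancel. The forecaster expected that the two barriers would come out about the same, with only a residual difference between them.

Unless the sentence names something else, read every energy as electronic energy at ωB97M-V/def2-TZVP on geometries from B3LYP-D3(BJ)/def2-SVP in the gas phase and every barrier as measured from the separated molecules. And the heights of the two saddle points? The blind forecast that the two barriers would come out about the same does not hold: the barrier in electronic energy above the separated molecules at ωB97M-V/def2-TZVP//B3LYP-D3(BJ)/def2-SVP in the gas phase on the substituted carbon at terminal nitrogen path, 22.0 kcal/mol, is higher than that on the substituted carbon at substituted nitrogen path, 20.7 kcal/mol. The blind forecast of 0.5 kcal/mol for the gap between the two barriers in electronic energy above the separated molecules at ωB97M-V/def2-TZVP//B3LYP-D3(BJ)/def2-SVP in the gas phase came out 0.8 kcal/mol too small. Read directly, the barrier in electronic energy above the separated molecules at ωB97M-V/def2-TZVP//B3LYP-D3(BJ)/def2-SVP in the gas phase of the substituted carbon at substituted nitrogen path lies 1.3 kcal/mol below that of the substituted carbon at terminal nitrogen path. The substituted carbon at substituted nitrogen path is favoured over the substituted carbon at terminal nitrogen path, of the paths computed.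

Two heights still leave the bonds unseen. Next comes the state of the bonds at each transition state. Charges are IAO charges and bond orders are Wiberg bond orders in the IAO basis, at B3LYP-D3(BJ)/def2-SVP. Where on each path does the saddle point stand? The transition state is early in both paths. Does one new bond run out in front of its partner? At the transition state of the substituted carbon at terminal nitrogen path, N9-C8 and N1-C6 are about equally far along, with a synchronicity of 0.96 at the transition state of the substituted carbon at terminal nitrogen path. N1-C8 and N9-C6 are about equally far along at the transition state of the substituted carbon at substituted nitrogen path, with a synchronicity of 0.91 at the transition state of the substituted carbon at substituted nitrogen path. Do the paths differ in how much of the change is done? The two paths are about the same in the mean share of their change in bond order that the two forming bonds have made and the charge on N1, all at the transition state.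

The charges at the reacting atoms are the next thing to inspect. Start with the nitrogen that carries the ethyl group on both paths. For this atom, the charge on N9 at the transition state of the substituted carbon at terminal nitrogen path, -0.20 e, is more positive than that at the transition state of the substituted carbon at substituted nitrogen path, -0.23 e. And the two carbons of the triple bond? They show a charge of -0.22 e on C8 at the transition state of the substituted carbon at terminal nitrogen path and a charge of -0.04 e on C6. Turning to the substituted carbon at substituted nitrogen path, the two carbons show a charge of -0.23 e on C8 at the transition state of the substituted carbon at substituted nitrogen path and a charge of 0.00 e on C6.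

Is the gap already there in the products? The reaction energy in electronic energy between the separate, relaxed molecules of the two sides at ωB97M-V/def2-TZVP//B3LYP-D3(BJ)/def2-SVP in the gas phase on the substituted carbon at terminal nitrogen path, -76.1 kcal/mol, and that on the substituted carbon at substituted nitrogen path, -76.4 kcal/mol, are about the same. And at the level of the geometries? The barrier in electronic energy above the separated molecules at B3LYP-D3(BJ)/def2-SVP in the gas phase on the substituted carbon at substituted nitrogen path, 14.4 kcal/mol, is lower than that on the substituted carbon at terminal nitrogen path, 16.0 kcal/mol.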